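`C=C[C:7]#[N+:1][O-:4].C/[CH:8]=[N:5]/c1ccc(F)cc1`

A vinyl group sits on C7 of `C=C[C:7]#[N+:1][O-:4]`, and C7 is triply bonded to N1. N1 carries a formal positive charge and is bonded to O4, a terminal oxygen with a formal negative charge. In `C/[CH:8]=[N:5]/c1ccc(F)cc1`, C8 carries a methyl group and one hydrogen and is doubly bonded to N5. N5 in turn carries a para-fluorophenyl ring. The reaction as drawn is `C=C[C:7]#[N+:1][O-:4].C/[CH:8]=[N:5]/c1ccc(F)cc1>>C=C[C:7]1=[N:1][O:4][C@H:8](C)[N:5]1c1ccc(F)cc1`. As drawn, from left to right, this step is a 1,3-dipolar cycloaddition of a nitrile oxide to an imine.

Two bonds form. C7-N5 joins the vinyl-bearing carbon to the imine nitrogen, and O4-C8 joins the terminal oxygen to the imine carbon. C7-N1, a triple bond in the reactant, is a double bond in the product. N5-C8 drops to a single bond. N1-O4 is drawn as a single bond on both sides of the arrow, and the formal charges on N1 and O4 are absent from the product. The vinyl group, the methyl group and the para-fluorophenyl ring stand outside the bonds that change, and the vinyl double bond is drawn intact in the product. What is new in the product is a five-membered ring closed by C7-N5 and O4-C8. In that ring C7 bears the vinyl group, and N5 bears the aryl ring. C8 is a stereocentre, drawn with one defined configuration and bearing the methyl group, the hydrogen, O4 and N5.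

Barriers from the separated molecules, in electronic energy, in the gas phase, on geometries optimised at B3LYP-D3(BJ)/def2-SVP. Between B3LYP-D3(BJ)/def2-SVP and ωB97M-V/def2-TZVP this step's barrier moves by +4.0 kcal/mol: from 3.8 kcal/mol to 7.8 kcal/mol. Eight of ten of the 57 steps of its class computed alike show a move between +3.4 kcal/mol and +5.4 kcal/mol, with a median of +4.3 kcal/mol: this step lies inside that span. What to allow for on a next step of this class computed alike: 1.1 kcal/mol around the barrier at B3LYP-D3(BJ)/def2-SVP with the class's median added, as in eight of ten or more of these steps. For this step too the sum came within the allowance: 8.1 kcal/mol, 0.3 kcal/mol from its barrier at ωB97M-V/def2-TZVP; with nothing added the two barriers lie 4.0 kcal/mol apart; this step is one of the 57 steps counted.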